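Which bonds change in `C[C:4]1=[CH:2][C@@H:9](C2CC2)[O:5]1>>C[C:4](/[CH:2]=[CH:9]/C1CC1)=[O:5]`, and what barrier does the calculation give for this step among others of its class?

In the reactant `C[C:4]1=[CH:2][C@@H:9](C2CC2)[O:5]1` a methyl group sits on C4 and a cyclopropyl group on C9, while C2, which stands between these two carbons, carries one hydrogen, and C9 carries one hydrogen as well. As drawn, from left to right, this step is a four-electron ring opening of a 2H-oxete.

The reactant holds a ring of four atoms, which runs C4, C2, C9, O5 and back to C4. The ring's one double bond joins C4 and C2, and O5 links C4 to C9, a saturated carbon and the one stereocentre as drawn. A second ring, of three carbons, is attached to C9 through a single bond and is drawn unchanged on both sides of the arrow. One molecule goes in and one comes out, with no partner, and the atoms on the two sides are the same.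

One bond breaks: O5-C9. No bond forms between atoms that were apart. The other three changes are changes of order between atoms already joined. O5-C4 rises to a double bond. C2-C9 rises to a double bond. C4-C2 drops to a single bond. The methyl group on C4 and the hydrogens on C2 and C9 stay on the atoms that bear them in the reactant.

The product `C[C:4](/[CH:2]=[CH:9]/C1CC1)=[O:5]` is an open chain with no four-membered ring and no stereocentre: C4 is now a ketone carbon, and C2 and C9 share a new double bond, drawn trans.

The geometries come from B3LYP-D3(BJ)/def2-SVP; the barriers, electronic energies in the gas phase, count from the reactant at its lowest located minimum. -0.3 kcal/mol: by so much this step's barrier moves from B3LYP/def2-SVP, 20.1 kcal/mol, to B3LYP-D3(BJ)/def2-SVP, 19.8 kcal/mol. Of its class 206 steps are computed alike: for them that move has a median of -0.5 kcal/mol, and eight of ten lie between -0.9 kcal/mol and 0.0 kcal/mol: this step lies inside that span. Between B3LYP/def2-SVP and B3LYP-D3(BJ)/def2-SVP the class's median move is small, -0.5 kcal/mol: on a next step of this class computed alike it is the allowance that counts: 0.5 kcal/mol around the barrier at B3LYP/def2-SVP with the median added, as in eight of ten or more of these steps. For this step the sum is 19.6 kcal/mol and the barrier at B3LYP-D3(BJ)/def2-SVP 19.8 kcal/mol: 0.2 kcal/mol apart, within the allowance.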